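The diene `[CH2:4]=[CH:5]/[CH:2]=[CH:6]/C#N` carries a cyano group on C6, one end of its four-carbon chain, while the other end, C4, is an unsubstituted methylene carbon. Between them lie C2 and C5. The alkene `C/[CH:7]=[CH:1]/C#N` bears a cyano group on C1 and a methyl group on C7. With labels on the reacting atoms the step is written `N#C/[CH:6]=[CH:2]/[CH:5]=[CH2:4].C/[CH:7]=[CH:1]/C#N>>C[C@H:7]1[CH2:4][CH:5]=[CH:2][C@H:6](C#N)[C@@H:1]1C#N`.

From the drawn structures the changes can be read directly. C4-C7 forms and C6-C1 forms, so a cyclohexene ring closes in the product `C[C@H:7]1[CH2:4][CH:5]=[CH:2][C@H:6](C#N)[C@@H:1]1C#N`. C4-C5 drops to a single bond, C2-C6 drops to a single bond, and C7-C1 drops to a single bond, while C5-C2 rises to a double bond. In the product the two cyano groups stand on the neighbouring ring carbons C6 and C1, and the methyl group stands on C7, next to the methylene carbon C4. At the saddle point the reacting atoms form a ring of six atoms, and the arrangement located is the endo one.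

The saddle point and the minima on both sides of it were optimised at B3LYP-D3(BJ)/def2-SVP; every other level enters as a single point on those geometries. What remains open is a matter of numbers. How high is the barrier of this cycloaddition, and by how much does the value differ when these geometries are evaluated at another level? The convention comes before any energy: the level is B3LYP-D3(BJ)/def2-SVP in the gas phase and the energies are given in electronic energy, unless something else is named; a barrier is counted from the separated molecules.

The shifts are taken up before the barriers themselves. For the first of the two other levels, set against B3LYP-D3(BJ)/def2-SVP, PBE0-D3(BJ)/def2-SVP//B3LYP-D3(BJ)/def2-SVP lowers the barrier, counted from the separated molecules, by 1.9 kcal/mol, both in electronic energy in the gas phase. For the second, set against B3LYP-D3(BJ)/def2-SVP, ωB97X-D/def2-SVP//B3LYP-D3(BJ)/def2-SVP raises the barrier, counted from the separated molecules, by 3.9 kcal/mol, both in electronic energy in the gas phase. These statements concern this saddle point and these three levels alone, and nothing in them marks one value as the reference for the others.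

As for the barriers in the same order of levels, on the geometries optimised at B3LYP-D3(BJ)/def2-SVP, the saddle point's and those of the minima on both sides, the barrier in electronic energy above the separated molecules in the gas phase comes to 16.8 kcal/mol at B3LYP-D3(BJ)/def2-SVP, 14.9 kcal/mol at PBE0-D3(BJ)/def2-SVP and 20.7 kcal/mol at ωB97X-D/def2-SVP.

What does the step release overall? At the geometry's own level the calculation yields a reaction energy of -35.9 kcal/mol in electronic energy between the separate, relaxed molecules of the two sides at B3LYP-D3(BJ)/def2-SVP in the gas phase. The first single-point level has a reaction energy of -46.0 kcal/mol in electronic energy between the separate, relaxed molecules of the two sides at PBE0-D3(BJ)/def2-SVP//B3LYP-D3(BJ)/def2-SVP in the gas phase. The remaining level returns a reaction energy of -44.8 kcal/mol in electronic energy between the separate, relaxed molecules of the two sides at ωB97X-D/def2-SVP//B3LYP-D3(BJ)/def2-SVP in the gas phase.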